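Which number do you mean when you say "the barrier" of this step, given that one saddle point can be quoted in several ways?

Start with the bonds in `CN(C)C(=O)[C:9]1=[CH:1][CH:7]=[CH:3][C@H:5]1[SiH:8](C)C>>CN(C)C(=O)[C@:9]1([SiH:8](C)C)[CH:1]=[CH:7][CH:3]=[CH:5]1`: Si8-C9 forms and Si8-C5 breaks. The silicon carries its two methyl groups and its hydrogen with it, and the dimethylamide group stays where it is drawn. Both structures hold a five-membered carbon ring. Within that ring, C5-C3 and C1-C7 each rise to a double bond, while C9-C1 and C7-C3 each drop to a single bond. The step drawn here, read from left to right, is a [1,5]-sigmatropic shift of a silyl group around a cyclopentadiene ring. The structures tell us which bonds change, and they leave two things open. How high is the saddle point between the two ends? And once we have a height, what exactly has been counted in it?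

Let us fix the convention for the numbers. Energies are given in electronic energy at ωB97M-V/def2-TZVP//B3LYP-D3(BJ)/def2-SVP in the gas phase, unless something else is named, and a barrier is counted from the reactant at its lowest located minimum. By that convention, the step has a barrier of 14.8 kcal/mol in electronic energy above the reactant at its lowest located minimum at ωB97M-V/def2-TZVP//B3LYP-D3(BJ)/def2-SVP in the gas phase.

Now go through the kinds of energy, beginning from that bare electronic energy. Zero-point energy is the vibrational energy that every molecule keeps even in its lowest quantum state. With that term included, the calculation arrives at a barrier of 14.6 kcal/mol in electronic energy with zero-point energy above the reactant at its lowest located minimum at ωB97M-V/def2-TZVP//B3LYP-D3(BJ)/def2-SVP in the gas phase. Enthalpy brings a barrier of 14.2 kcal/mol in enthalpy above the reactant at its lowest located minimum at ωB97M-V/def2-TZVP//B3LYP-D3(BJ)/def2-SVP in the gas phase. Free energy in its harmonic form yields a barrier of 15.1 kcal/mol in free energy (harmonic, 1 atm) above the reactant at its lowest located minimum at ωB97M-V/def2-TZVP//B3LYP-D3(BJ)/def2-SVP in the gas phase. The same move can also be made at the method of the geometry: going from electronic energy to free energy (harmonic, 1 atm) at B3LYP-D3(BJ)/def2-SVP in the gas phase moves the barrier, counted from the reactant at its lowest located minimum, by 0.3 kcal/mol, which counts as about the same. The treatment of low modes is the next thing to vary, and it yields a barrier of 15.2 kcal/mol in free energy (low modes after Grimme, 1 atm) above the reactant at its lowest located minimum at ωB97M-V/def2-TZVP//B3LYP-D3(BJ)/def2-SVP in the gas phase. Then comes the standard state. The harmonic treatment now shows a barrier of 15.1 kcal/mol in free energy (harmonic, 1 M) above the reactant at its lowest located minimum at ωB97M-V/def2-TZVP//B3LYP-D3(BJ)/def2-SVP in the gas phase. The low-mode treatment shows a barrier of 15.2 kcal/mol in free energy (low modes after Grimme, 1 M) above the reactant at its lowest located minimum at ωB97M-V/def2-TZVP//B3LYP-D3(BJ)/def2-SVP in the gas phase.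

What happens if the energy stays electronic and the method changes? With the saddle point and the minima on both sides kept as optimised at B3LYP-D3(BJ)/def2-SVP, the barrier in electronic energy above the reactant at its lowest located minimum in the gas phase comes to 17.3 kcal/mol at B3LYP-D3(BJ)/def2-SVP, 17.1 kcal/mol at B3LYP-D3(BJ)/def2-TZVP, 14.4 kcal/mol at M06-2X/6-311+G(d,p), 14.5 kcal/mol at PBE0-D3(BJ)/def2-TZVP and 14.8 kcal/mol at ωB97M-V/def2-TZVP. How does each method stand against the one that produced the geometries? Within one functional, set against B3LYP-D3(BJ)/def2-SVP, B3LYP-D3(BJ)/def2-TZVP//B3LYP-D3(BJ)/def2-SVP moves the barrier, counted from the reactant at its lowest located minimum, by 0.2 kcal/mol, which counts as about the same, both in electronic energy in the gas phase. Changing functional and basis set at once, set against B3LYP-D3(BJ)/def2-SVP, M06-2X/6-311+G(d,p)//B3LYP-D3(BJ)/def2-SVP lowers the barrier, counted from the reactant at its lowest located minimum, by 2.8 kcal/mol, both in electronic energy in the gas phase. With a further functional, set against B3LYP-D3(BJ)/def2-SVP, PBE0-D3(BJ)/def2-TZVP//B3LYP-D3(BJ)/def2-SVP lowers the barrier, counted from the reactant at its lowest located minimum, by 2.8 kcal/mol, both in electronic energy in the gas phase.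

Where does the step lead, once the silicon has reached C9? The step closes with a 2.0 kcal/mol reaction energy in electronic energy between the minima at the two ends of the path at ωB97M-V/def2-TZVP//B3LYP-D3(BJ)/def2-SVP in the gas phase. It also has a 3.6 kcal/mol reaction energy in electronic energy between the minima at the two ends of the path at B3LYP-D3(BJ)/def2-SVP in the gas phase.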